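Question: for the ring closure of `C/[C:2](N)=[CH:5]/C[CH:3]=[O:7]` to `C[C@:2]1(N)[O:7][C@H:3]2C[C@H:5]21`, where does the transition state lie, in what sequence do the bonds change, and how high is the barrier?

Start with the groups as drawn. C2 carries a methyl group and an amino group and is doubly bonded to C5. C5 is joined through one methylene carbon to C3, the carbon of the aldehyde group, and C3 is doubly bonded to O7. In the product two new bonds are present: C3-C5 forms and C2-O7 forms. C3, C5 and the methylene carbon are then a ring of three atoms. C2, O7, C3 and C5 are a ring of four atoms, and the two rings share an edge. The double bond C2-C5 drops to a single bond, and C3-O7 drops to a single bond. The four reacting atoms make up a ring of four atoms at the transition state.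

From the structures alone, the forecaster reasoned that the amino group would push electron density onto C5 and make it the nucleophilic carbon. It reasoned that C3 would be the electrophilic partner, with O7 taking up the negative charge. The carbon-carbon bond was therefore expected to close before the oxygen swings onto C2. The forecaster thought that a charge-separated species could not be a true minimum here, so a single transition state was expected, with a path that would still run in two recognizable stages. The forecaster judged that the product would lie well above the reactant, so the transition state should come late. The barrier was expected to be large, in the forecaster's view because of the demanding closure through a one-carbon tether and the lost conjugation of the amino alkene.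

Now follow the path. Two conventions are needed: the level is B3LYP-D3(BJ)/def2-SVP in the gas phase and the energies are given in electronic energy, unless something else is named; a barrier is counted from the minimum at the reactant end of the path. Also, the bond orders are of Wiberg's kind, in the IAO basis.

Look at the two forming contacts where the bond changes set in: at 1% of the stretch of the path in which the bonds change the electronic energy at B3LYP-D3(BJ)/def2-SVP in the gas phase is 24.3 kcal/mol above the minimum at the reactant end of the path, with C3-C5 at 2.16 Å (bond order 0.13), C2-O7 at 2.80 Å (0.03).

The next place to look is the top of the profile, again at the two new bonds: at 56% of that stretch the energy is 56.4 kcal/mol, with C3-C5 at 1.58 Å (bond order 0.80), C2-O7 at 2.28 Å (0.22).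

On the position of the transition state: the blind forecast that the transition state would be late does not hold: judged by how far the bond changes have come, the transition state is central.

On the sequence of the two new bonds: the forecast that C3-C5 would change before C2-O7 along the path holds: along the path C3-C5 changes before C2-O7.

On the shape of the path: the forecast that the path would run in two stages does not hold: the path runs in one stage.

There remains the height. The calculation gives a barrier of 56.4 kcal/mol in electronic energy above the minimum at the reactant end of the path at B3LYP-D3(BJ)/def2-SVP in the gas phase. With the second functional on the same geometry the calculation gives a barrier of 54.7 kcal/mol in electronic energy above the minimum at the reactant end of the path at ωB97M-V/def2-TZVP//B3LYP-D3(BJ)/def2-SVP in the gas phase. On the height of the barrier: the blind forecast of 40.0 kcal/mol for the barrier in electronic energy above the minimum at the reactant end of the path at B3LYP-D3(BJ)/def2-SVP in the gas phase lies 16.4 kcal/mol under the calculated value.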